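In the reactant `[H]/N=[CH:4]\[N+:1]([O-:7])=[C:6]=C` the nitrogen N1 carries three neighbours: the oxide oxygen O7, which bears the formal negative charge, the imine carbon C4 and the cumulated carbon C6. N1 itself bears the formal positive charge. C4 is a carbon with one hydrogen, doubly bonded to an imine nitrogen that keeps its own hydrogen throughout. C6 is the central carbon of a cumulene unit and ends in a terminal methylene group. In the product `[H]/N=[CH:4]\[O:7][N:1]=[C:6]=C` the same imine carbon is attached to oxygen, and both formal charges are gone. Reading one structure against the other, C4-N1 breaks and C4-O7 forms, while O7 stays bonded to N1; the imidoyl group migrates from nitrogen to the neighbouring oxygen. The atoms C4, N1 and O7 form a ring of three atoms at the saddle point. The saddle point and the minima on both sides of it were optimised at B3LYP-D3(BJ)/def2-SVP, and every other level enters as a single point on those structures.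

Two questions are open. How high is the climb to this saddle point at the level that found the structures? What do the other levels give for the same climb and for the energy of the step? As to conventions, energies are given in electronic energy at B3LYP-D3(BJ)/def2-SVP in the gas phase, unless something else is named, and a barrier is counted from the minimum at the reactant end of the path. With the structures fixed in this way, keeping the structures of the saddle point and of the minima on both sides as B3LYP-D3(BJ)/def2-SVP gave them, the barrier in electronic energy above the minimum at the reactant end of the path in the gas phase is 28.7 kcal/mol at B3LYP-D3(BJ)/def2-SVP, 27.7 kcal/mol at B3LYP/def2-SVP and 28.5 kcal/mol at M06-2X/def2-TZVP.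

The reaction energies belong to the same set of structures and are taken in the same order of levels. The level of the optimisation yields a reaction energy in electronic energy between the minima at the two ends of the path at B3LYP-D3(BJ)/def2-SVP in the gas phase that comes to -25.8 kcal/mol. Next in the order of levels comes a reaction energy in electronic energy between the minima at the two ends of the path at B3LYP/def2-SVP//B3LYP-D3(BJ)/def2-SVP in the gas phase that comes to -27.1 kcal/mol. The remaining single points give a reaction energy in electronic energy between the minima at the two ends of the path at M06-2X/def2-TZVP//B3LYP-D3(BJ)/def2-SVP in the gas phase that comes to -27.6 kcal/mol.

What remains is the shift of the barrier against the level of the optimisation: going from B3LYP-D3(BJ)/def2-SVP to M06-2X/def2-TZVP//B3LYP-D3(BJ)/def2-SVP, in electronic energy in the gas phase, moves the barrier, counted from the minimum at the reactant end of the path, by 0.2 kcal/mol, which counts as about the same.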